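`C[C:5]#[N+:1][N-:8][C:4](F)=[C:2](C)[CH3:10]`

Student: What exactly changes between the two sides of this step, and at which atoms?

Tutor: Start with the groups on the reacting atoms. C5, the nitrile carbon, carries a methyl group and is bonded to N1. C10 is a methyl carbon on C2, and C2 carries a second methyl group. Next to C2 stands C4, which bears the fluorine and is bonded to N8. The reaction as drawn is `C[C:5]#[N+:1][N-:8][C:4](F)=[C:2](C)[CH3:10]>>C/[CH:5]=[N:1]/[N:8]=[C:4](/F)[C:2](C)=[CH2:10]`.

The step drawn here, read from left to right, is a [1,6] shift of hydrogen from a methyl group, cis to the dipole on the far carbon of the vinyl group, to the nitrile carbon of an N-vinyl nitrile imine, giving an azine. This shift is one of two rival steps of this nitrile imine, and this calculation does not show it to beat the other, ring closure to a 4H-pyrazole; with fluorine on its inner carbon the product has an azine's skeleton, but strictly it is a hydrazonoyl fluoride.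

On the left, the nitrile imine has a formal plus charge on N1 and a formal minus charge on N8, with C5-N1 drawn as a triple bond. On the right, the molecule has no formal charges, and C5-N1 is drawn as a double bond. The new bond is H10-C5, and H10-C10 is lost: H10 passes from C10 to C5, leaving C10 a methylene end. C10-C2 rises to a double bond, C2-C4 drops to a single bond, and C4-N8 rises to a double bond. C5 now bears the former H10 beside its methyl group.

The energies are electronic, in the gas phase; the two levels differ in how the energy is computed, not in the structures: the geometries are those of B3LYP-D3(BJ)/def2-SVP; reaction energies are differences between the reactant and the product, each at its lowest located minimum. For this step the calculation gives a reaction energy of -20.8 kcal/mol at B3LYP-D3(BJ)/def2-SVP and of -28.4 kcal/mol at ωB97M-V/def2-TZVP; that is a shift of -7.6 kcal/mol. Among the 99 steps counted for this class, the shift has its median at -7.2 kcal/mol; -8.6 kcal/mol to -5.9 kcal/mol holds eight of ten; this step, not one of those counted, lies inside that span. Given a further step of the class, its reaction energy at B3LYP-D3(BJ)/def2-SVP less 7.2 kcal/mol stands for the one at ωB97M-V/def2-TZVP, give or take 1.4 kcal/mol (how far that span reaches from its median); what the margin covers is the shift's spread among the counted steps, not the error of either level. This step by the rule: -20.8 kcal/mol less 7.2 kcal/mol comes to -28.0 kcal/mol, where ωB97M-V/def2-TZVP gives -28.4 kcal/mol, 0.4 kcal/mol away, inside the margin; taken over unchanged, the value at B3LYP-D3(BJ)/def2-SVP would lie 7.6 kcal/mol from the one at ωB97M-V/def2-TZVP.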